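A: Which groups sit next to the metal in this step?

B: Here is the step: `O=C1Nc2ccc([C:3](CCl)=[O:5])cc2/C1=C/c1ccc[nH:9]1.[IrH+:1]<-1<-2<-3<-45(<-[NH2:8]CC[N:2]5S(c5ccc(C)cc5)(=[O:4])=O)<-[cH-]5[cH]1[cH]2[cH]3[cH]54>>O=C1Nc2ccc([C@@H:3](CCl)[OH:5])cc2/C1=C/c1ccc[nH:9]1.[Ir+:1]1<-2<-3<-4<-5(<-[cH]6[cH]2[cH]5[cH-]4[cH]63)[N:2](S(=O)(c2ccc(cc2)C)=[O:4])CC[NH:8]1`. At the start Ir1 carries cyclopentadienyl and a tosylated ethylenediamine. Ir1 also carries the hydride H1, and N8 carries the proton H8. Energies and geometries were produced by OrbMol v2 (a neural network potential).

A: What do the marks in the drawing stand for?

B: Arrows mark ligand atoms that lend electrons to the metal, and arrows from neighbouring carbons stand for one side-on hold. The charges drawn on the metal and on its ring cancel, and the complex is neutral.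

A: And the partner?

B: It is a ketone: C3 is bonded to O5, a chloromethyl group and the benzene ring of an oxindole, and a pyrrole ring on that oxindole holds H9 on its nitrogen. At the start and at the end the two molecules lie together as one complex. In the arrangement computed, the aromatic ring on C3 points away from the ring ligand of Ir1.

A: What happens between them?

B: What happens here is the reduction of a carbonyl group by an iridium hydride and the amine bound beside it. In the drawing C3-H1 and O5-H8 form while Ir1-H1 and N8-H8 break.

A: What was the forecast?

B: The forecaster saw the drawing, the kind of step, the method and a note on the starting form, but no number. The forecaster pictured H1 and H8 moving to the carbonyl in one concerted, asynchronous step through a ring of atoms, with the hydride ahead and the proton lagging. It took a strong hydrogen bond to O5 as already present in the bound start, which lowered that start. It reasoned that the tosyl group made H8 more acidic and the metal somewhat less hydridic, and that bare cyclopentadienyl was a weaker donor than a fully methylated ring. It saw the chloromethyl group activating the carbonyl by induction, the aryl ring with its para amide nitrogen offsetting this, and the lost edge-to-face contact adding to the cost. It judged that the activated ketone and an amido product stabilised by nitrogen donation pointed to mild exothermicity. It placed the saddle fairly early to central.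

A: What did the calculation find at the top?

B: At the transition state the hydride lies nearer to carbon than to the metal but still bridges both, and the proton is on the move. Ir1-H1 is 1.58 Å at the outset and 1.91 Å at the top. The guess for Ir1-H1 in the transition structure, 1.72 Å, was 0.19 Å too short. C3-H1 passes from 1.23 Å at the top to 1.09 Å at the finish. The forecast of 1.62 Å for C3-H1 at the saddle turned out 0.39 Å too long. N8-H8 is 1.02 Å at the outset and 1.19 Å at the top, and O5-H8 is 0.97 Å at the finish. The saddle-point length of O5-H8 is left out, as the method fixes it less well.

A: What about the rest of the frame?

B: At the outset O5-C3 is 1.22 Å, at the top 1.33 Å, at the finish 1.42 Å. Ir1-N8 is 2.08 Å at the top, against 2.13 Å at the outset and 1.93 Å at the finish. Ir1-N2 runs from 2.10 Å through 2.07 Å at the top to 2.02 Å. The angle N8-H8-O5 measures 167° at the top. O4 belongs to the sulfonyl group on N2. The contact H9···O4 is 1.9 Å at the outset, 2.1 Å at the top and 2.0 Å at the finish. OrbMol v2 aims to copy ωB97M-V/def2-TZVPD; a small network trained at that level on similar steps corrected the electronic energies.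

A: Where does the energy scale start?

B: The scale is gas-phase electronic energy, from the starting form. The step demands a climb of 24.3 kcal/mol to the saddle point. The start is one located arrangement of the partners, in one conformer, which need not be the lowest. On the barrier the forecaster offered 9.0 kcal/mol, which is 15.3 kcal/mol too low. Counted from the start, the final form is 7.2 kcal/mol higher, leaving 17.1 kcal/mol for the reverse step. The guess for end minus start, -3.0 kcal/mol, lay 10.2 kcal/mol too low. The electronic energies include no zero-point energy, while a hydrogen moves in this step. Just this step of the cycle was calculated.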